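Let me put the step in front of me: `Cl[C:4]#[N+:6][N-:8]c1ccccc1.CC(=O)N[CH:7]=[CH2:3]>>CC(=O)N[C@@H:7]1[N:8](c2ccccc2)[N:6]=[C:4](Cl)[CH2:3]1`.

The forecaster thought of the acetamido nitrogen on C7 before anything else. It reasoned that this nitrogen would donate its lone pair into the double bond. That donation should make C3 the nucleophilic end. The forecaster pictured C7 as the carbon that would carry cationic character. Then the other molecule. The forecaster judged the chlorine-bearing C4 to be the electrophilic terminus. It reasoned that the phenyl-bearing N8 would be the electron-rich end. That pairing should send C3 toward C4 first and bring N8 onto C7 later. The forecaster expected C4-C3 at the transition state to be clearly shorter than N8-C7. N8-C7 should stay long at that point. It concluded that the transition state would be early. Both new bonds should be long there. The ring should be far from formed. Now the barrier. The forecaster argued that a linear dipole would gain much by bending into a ring. It assumed that the electronic demands of the two molecules would be complementary. It expected the organizing of the two pieces to add an entropic cost. The forecaster weighed these and inferred a figure for the barrier.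

I leave the forecast there and turn to the calculation.

The step drawn here, read from left to right, is a 1,3-dipolar cycloaddition of a nitrile imine to an alkene.

Partner A is `Cl[C:4]#[N+:6][N-:8]c1ccccc1`, which bears C4, N6 and N8, and partner B is `[CH2:3]=[CH:7]NC(C)=O`, which bears C3 and C7. Partner A has N6 between C4 and N8. Its chlorine stands on C4 and its phenyl on N8. Partner B has a double bond from C3 to C7. Its acetamido group stands on C7, and C3 is a methylene end. The drawing says that C4-C3 forms and that N8-C7 forms. It also says that C3-C7 drops to a single bond and that C4-N6 drops from a triple to a double bond. The product is a five-membered ring. That ring runs from C7 through N8, N6, C4 and C3 back to C7. Each group keeps its atom in the product.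

The path runs in one stage. I go to the transition state and take one contact at a time. The contact from C3 to the chlorine-bearing carbon comes out with a C4-C3 distance of 2.36 Å at the transition state. The forecast of 2.15 Å for C4-C3 is 0.21 Å shorter than the calculated value. The finished bond stands at a C4-C3 distance of 1.51 Å at the product end of the path. I turn back to the transition state for the contact to nitrogen, and the optimised structure has an N8-C7 distance of 2.63 Å at the transition state. The forecast of 2.60 Å for N8-C7 is 0.03 Å shorter than the calculated value and counts as a hit. The finished bond stands at an N8-C7 distance of 1.48 Å at the product end of the path.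

Lengths are settled. How far has the structure come along the path? For that I need bond orders. The bond orders are of Wiberg's kind, in the IAO basis and the charges are IAO charges, at B3LYP-D3(BJ)/def2-SVP. The two new contacts carry a C4-C3 bond order of 0.22 at the transition state and an N8-C7 bond order of 0.11. Inside the partners I read a C3-C7 bond order of 1.67 and an N6-N8 bond order of 1.44. C4-C3 has made 21% of its change in bond order. N8-C7 has made 12% of its change in bond order. The two forming bonds have made 17% of their change in bond order on average. I note a synchronicity of 0.71 at the transition state. Along the path N8-C7 lags behind C4-C3. The blind forecast that the transition state would be early holds: the saddle point is early.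

Orbitals next. Which pairs do I look at? Partner B offers the HOMO of partner B at -6.3 eV at B3LYP-D3(BJ)/def2-SVP. Partner A offers the LUMO of partner A at -2.4 eV at B3LYP-D3(BJ)/def2-SVP. The other pairing has the HOMO of partner A at -6.1 eV at B3LYP-D3(BJ)/def2-SVP and the LUMO of partner B at -0.3 eV at B3LYP-D3(BJ)/def2-SVP. The gap from the HOMO of partner B to the LUMO of partner A at B3LYP-D3(BJ)/def2-SVP, 3.9 eV, is smaller than the gap from the HOMO of partner A to the LUMO of partner B at B3LYP-D3(BJ)/def2-SVP, 5.8 eV.

Energies come now, and I fix their terms. Unless something else is named, an energy here is a free energy (low modes after Grimme, 1 M) at PBE0-D3(BJ)/def2-TZVP on geometries from B3LYP-D3(BJ)/def2-SVP in the gas phase and a barrier is counted from the complex of the two partners. What does it cost to reach the shape of the saddle point? The electronic distortion energy of partner A at B3LYP-D3(BJ)/def2-SVP in the gas phase, 7.2 kcal/mol, is larger than that of partner B, 1.5 kcal/mol. Next comes an electronic interaction energy of -13.0 kcal/mol between the two distorted partners at the transition state at B3LYP-D3(BJ)/def2-SVP in the gas phase.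

I step back to the whole path. From one end to the other the calculation has a reaction energy of -61.0 kcal/mol in free energy (low modes after Grimme, 1 M) between the minima at the two ends of the path at PBE0-D3(BJ)/def2-TZVP//B3LYP-D3(BJ)/def2-SVP in the gas phase.

One question remains, and I commit to it last: how high is the pass?

Level after level on the same structures (the saddle point and the minima on both sides, from B3LYP-D3(BJ)/def2-SVP), the barrier in free energy (low modes after Grimme, 1 M) above the complex of the two partners in the gas phase reads 7.4 kcal/mol at B3LYP-D3(BJ)/def2-SVP, 11.5 kcal/mol at M06-2X/def2-TZVP, 6.7 kcal/mol at PBE0-D3(BJ)/def2-SVP, 11.4 kcal/mol at ωB97X-D/def2-TZVP and 7.1 kcal/mol at PBE0-D3(BJ)/def2-TZVP.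

The blind forecast of 15.0 kcal/mol for the barrier in free energy (low modes after Grimme, 1 M) above the complex of the two partners at PBE0-D3(BJ)/def2-TZVP//B3LYP-D3(BJ)/def2-SVP in the gas phase lies 7.9 kcal/mol over the calculated value.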